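How high is the barrier of the step drawn below, and how long are its two changing bonds at the transition state?

The forecaster could see only the structures, the two bonds that change, the level and the medium, and it could see no number of the calculation. The drawn step is `Clc1cc(ccc1-c1sc(cc1)C[N:4](CC1CCNCC1)CCC[CH2:7][Br:5])Br>>C1C[CH2:7][N+:4](CC2CCNCC2)(Cc2ccc(s2)-c2c(Cl)cc(Br)cc2)C1.[Br-:5]`. As drawn, the step is a ring closure in which an amine drives out bromide from its own chain. The product holds a five-membered ring around a positively charged nitrogen, and a bromide anion stands beside it. The bond N4-C7 forms and C7-Br5 breaks.

The forecaster reasoned that a neutral molecule would separate into a cation and an anion, and that this charge separation would be costly in the gas phase. It reasoned that the carbon-bromine bond would have to stretch far before the ion pair gained enough electrostatic stabilization. The forecaster argued that few rotors would freeze in the ring closure, so the entropy cost should be small. The forecaster thought that bromide would be a good leaving group, and that the primary carbon C7 would be unhindered. It assumed that N4 would be a fairly electron-rich amine, and that the large aryl-thiophene framework could help stabilize the growing positive charge. The forecaster concluded that C7-Br5 should be clearly stretched at the transition state, and that N4-C7 should be only moderately longer than in the product.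

Now to the calculation. The neural network potential OrbMol v2 gave structures and energies. Gas-phase free energy (Grimme's treatment of low modes, at 298 K and 1 atm) is meant, measured from the minimum on the reactant side. For the overall step, the calculation yields a 3.0 kcal/mol reaction energy between the path's two minima, the products staying together as an ion pair. The height of the step comes out as a barrier of 27.6 kcal/mol. The blind forecast of 24.0 kcal/mol for the barrier lies 3.6 kcal/mol under the calculated value. The path was traced from one starting conformer.

Next come the two bonds. GFN2-xTB provided the Wiberg bond orders. The saddle point has a bond order of 0.35 for N4-C7 at the saddle and a bond order of 0.53 for C7-Br5. For the nitrogen-carbon pair, the optimised structures have N4-C7 measuring 1.51 Å at the product end and N4-C7 measuring 2.01 Å at the transition state. The forecast of 2.05 Å for N4-C7 is 0.04 Å longer than the calculated value. For the carbon-bromine pair, the computed geometries have C7-Br5 of length 1.95 Å in the path's first minimum and C7-Br5 measuring 2.53 Å at the transition state. The guess of 2.60 Å for C7-Br5 is 0.07 Å longer than the calculated value. The potential mimics ωB97M-V/def2-TZVPD. The uphill reaction energy belongs to the gas phase. A polar solvent stabilises the ammonium and bromide ions, and there such a ring closure runs downhill.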